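`[CH:1](C)([c:7]1nc2cc(cc[c:2]2[n:5]1-[c:6]1[cH:3]ccc[c:8]1Cl)C(=O)O)C`
`[cH:14]1[c:11](-[c:15]2[c:16]3[cH:13]cccc3o[n:12]2)[c:9](c(Cl)c(c1)OCC(O)=O)Cl`
`[cH:17]1[c:22]([c:20](cc(c1OC)Cl)Cl)-[c:18]1[c:24]2c([C:19]#N)c(C)[nH]c2nc(C)[n:23]1`

A: Start with the rings. A five-membered ring with two nitrogens, fused to a benzene ring that carries a carboxylic acid, joins through N5-C6 to a second benzene ring: `[CH:1](C)([c:7]1nc2cc(cc[c:2]2[n:5]1-[c:6]1[cH:3]ccc[c:8]1Cl)C(=O)O)C`, molecule A.

B: The step, each time, is the passage of two joined aromatic rings through one plane. Three drawings are on the table today. The origin of both geometries and energies is a neural network potential named OrbMol v2.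

A: What sits around N5-C6?

B: Of the four atoms beside the axis of molecule A, C8 bears a chlorine, C3 bears a hydrogen, C7 bears a branched alkyl carbon and C2 belongs to a fused ring. In the flat form of molecule A C7 lines up with C3, and C2 with C8. The acid group lies on the far edge of the fused pair.

A: And how does the turn run?

B: The twist about N5-C6 of molecule A goes from about 75° at the outset to 14° at the top and to about 75° at the finish. H1 belongs to the isopropyl group. On the edge where C7 of molecule A faces C3, the closest contact at the top is H1···H3 at 1.68 Å.

A: Next comes a benzene ring with two chlorines on neighbouring carbons and an oxyacetic acid chain. It joins through C15-C11 to a five-membered ring in which N12 is bonded to an oxygen, and that ring is fused to a second benzene ring: `[cH:14]1[c:11](-[c:15]2[c:16]3[cH:13]cccc3o[n:12]2)[c:9](c(Cl)c(c1)OCC(O)=O)Cl`, molecule B.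

B: Of the four atoms beside the axis of molecule B, C16 belongs to a fused ring, N12 is bare, C9 bears a chlorine and C14 bears a hydrogen. At the top C16 of molecule B faces C14 and N12 faces C9. H13 sits on the ring carbon bonded to C16.

A: How does this one turn?

B: The twist of one ring against the other of molecule B moves from about 65° through 0° at the top to about 65°. At the top, where C16 of molecule B meets C14, H13···H14 is down to 1.81 Å.

A: Last, a benzene ring with a methoxy group and two chlorines joins through C18-C22 to a six-membered ring with two nitrogens. That ring is fused to a five-membered ring carrying a methyl group and a nitrile, whose carbon is C19: `[cH:17]1[c:22]([c:20](cc(c1OC)Cl)Cl)-[c:18]1[c:24]2c([C:19]#N)c(C)[nH]c2nc(C)[n:23]1`, molecule C.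

B: Around C18-C22 of molecule C, N23 is bare, C24 belongs to a fused ring, C17 bears a hydrogen and C20 bears a chlorine. At the top C24 of molecule C faces C17 and N23 faces C20. The methoxy group stands on the ring carbon bonded to C17.

A: And its turn?

B: At the top the angle between the two ring planes of molecule C comes to 1°; it is about 55° at the outset and about 55° at the finish. Where C24 of molecule C passes C17, C19···H17 closes to 2.19 Å at the top.

A: All three join a fused pair of rings to a chlorinated benzene ring. How do the barriers rank?

B: Barriers start from the first minimum, in gas-phase electronic energy. The calculation located a saddle point 5.3 kcal/mol above the start for molecule B. Each barrier comes from one starting conformer only. Next on the list stands an 11.4 kcal/mol barrier for molecule C. The final climb is a 33.1 kcal/mol barrier for molecule A.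

A: Where do the ends land?

B: The end of molecule B lies at 0.0 kcal/mol against the start, which counts as level. End minus start of molecule C comes to 0.1 kcal/mol, and the two count as level. End minus start of molecule A comes to 0.2 kcal/mol, and the two count as level. A single way over the top was located for each molecule, and more may exist.

A: Put them in one line for me.

B: Ranked by rising barrier: molecule B, molecule C, molecule A.

A: What reference stands behind the method?

B: The potential was trained to match ωB97M-V/def2-TZVPD.

A: Can the three be read as a clean series?

B: These molecules differ in more than the groups beside the axis.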